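Question: for the step `C[C:6]([CH3:9])=[C:1](c1cc(F)cc(F)c1)[CH:7]=[O:4]>>C[C:6](=[CH2:9])/[C:1](c1cc(F)cc(F)c1)=[CH:7]\[OH:4]`, which bonds change, where does its barrier stand among steps of its class, and what does that give for a next step?

The bond H9-O4 has to form and the bond H9-C9 has to break. The step drawn here, read from left to right, is a [1,5] sigmatropic shift of hydrogen from a methyl group, cis to the carbonyl group, to the oxygen of an enone or enal, giving a dienol.

The reactant is an enal. C7 carries one hydrogen and is doubly bonded to O4, and a single bond joins C7 to C1. C1 carries a phenyl ring with two fluorine atoms, each meta to the ring carbon bonded to C1, and C1 is doubly bonded to C6. C6 bears two methyl groups, and C9 is the carbon of one of them, with H9 among its three hydrogens.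

H9 passes from C9 to O4. C9-C6 rises to a double bond, which leaves C9 as a methylene end. C1-C7 rises to a double bond, with O4 drawn cis to C6 across it. C6-C1 drops to a single bond, and C7-O4 drops to a single bond, which leaves O4 as a hydroxyl oxygen bearing the former H9.

Electronic energies in the gas phase, barriers from the reactant at its lowest located minimum; both levels on geometries from B3LYP-D3(BJ)/def2-SVP. +0.6 kcal/mol: by so much this step's barrier moves from M06-2X/def2-TZVP, 27.8 kcal/mol, to ωB97M-V/def2-TZVP, 28.4 kcal/mol. In its class the 225 steps computed alike have a median move of +0.5 kcal/mol; between +0.2 kcal/mol and +0.8 kcal/mol fall eight of ten moves: this step lies inside that span. For a next step computed alike, put the ωB97M-V/def2-TZVP barrier at the M06-2X/def2-TZVP barrier plus the class's median, allowance 0.3 kcal/mol: for eight of ten or more of the counted steps the allowance was enough. Left as it stands, this step's 27.8 kcal/mol at M06-2X/def2-TZVP lies 0.6 kcal/mol from its barrier at ωB97M-V/def2-TZVP; the class's median added gives a sum of 28.3 kcal/mol, 0.1 kcal/mol away: within the allowance. This step is one of the 225 steps counted.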